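`COC(=O)C[N-:6]/[N+:9](C)=[N:7]/C.Cl[C:4]#[CH:2]`

I start with what sits on the reacting atoms. N6 carries a formal minus charge and a methylene that bears the ester group. N9 carries a formal plus charge and a methyl group. N7 carries a methyl group of its own. C4 carries the chlorine, and C2 carries a hydrogen.

The reaction as drawn is `COC(=O)C[N-:6]/[N+:9](C)=[N:7]/C.Cl[C:4]#[CH:2]>>COC(=O)C[N:6]1[N:9](C)[N:7](C)[CH:2]=[C:4]1Cl`. The step drawn here, read from left to right, is a 1,3-dipolar cycloaddition of an azimine to an alkyne. Partner A is `C/[N:7]=[N+:9](\C)[N-:6]CC(=O)OC`, which bears N6, N7 and N9, and partner B is `[CH:2]#[C:4]Cl`, which bears C2 and C4.

I read off the bonds next. Two bonds have to form: N7-C2 and N6-C4. The N7-N9 double bond drops to a single bond. In the product a double bond joins C2 and C4. The product is a five-membered ring. I have the atoms, so now I need the expectations.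

The forecaster reasoned that N6 would be the stronger nucleophile on account of its negative charge. It reasoned that the neutral azo-type nitrogen N7 would be the weaker one. The forecaster thought that chlorine would make C4 the electron-poor carbon by induction. One would then expect N6 to reach for C4. The forecaster concluded that N6-C4 would be the shorter bond at the transition state and further along than N7-C2. The forecaster argued that the weak nitrogen-nitrogen pi bond would make partner A a reactive dipole. It thought that low-lying orbitals on partner B would help as well. It expected the cost of bringing two molecules together to raise the free-energy barrier over the electronic one.

Now I go to the saddle point itself. I need a yardstick for the bonds. By bond order is meant the Wiberg bond order in the IAO basis, by charge the IAO charge, at B3LYP-D3(BJ)/def2-SVP.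

I begin with the distances. The optimised structure has 2.15 Å for N7-C2 and 2.17 Å for N6-C4 at the transition state. Taking N7-C2, the forecast of 2.38 Å for N7-C2 is 0.23 Å longer than the calculated value. The forecast of 2.12 Å for N6-C4 is 0.05 Å shorter than the calculated value and counts as a hit.

How much of each new bond is there? The calculation finds a bond order of 0.32 for N7-C2 and a bond order of 0.30 for N6-C4. The old bonds stand at a bond order of 1.34 for N7-N9, a bond order of 2.46 for C2-C4 and a bond order of 1.30 for N9-N6. On average the two forming bonds stand at 29% of their change in bond order. The blind forecast that N6-C4 would be further along than N7-C2 at the transition state does not hold: N6-C4 and N7-C2 are about equally far along at the transition state.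

Where on the path does this put the saddle point? The transition state is early. I also want the shape of the whole path. The path has a single stage.

Which partner gives electrons? I settle that with one pair of values. Partner A has given up 0.10 e of charge at the transition state, and partner B has taken up 0.10 e of charge at the transition state.

Now the height of the climb. Barriers are counted from the separated molecules; unless something else is named they are given in free energy (low modes after Grimme, 1 M), in the gas phase, at ωB97M-V/def2-TZVP//B3LYP-D3(BJ)/def2-SVP. For this step I get a 36.7 kcal/mol barrier in free energy (low modes after Grimme, 1 M) above the separated molecules at ωB97M-V/def2-TZVP//B3LYP-D3(BJ)/def2-SVP in the gas phase. The blind forecast of 22.0 kcal/mol for the barrier in free energy (low modes after Grimme, 1 M) above the separated molecules at ωB97M-V/def2-TZVP//B3LYP-D3(BJ)/def2-SVP in the gas phase lies 14.7 kcal/mol under the calculated value.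

What does it cost to bend each partner into shape? The electronic distortion energy of partner A at B3LYP-D3(BJ)/def2-SVP in the gas phase, 20.0 kcal/mol, is larger than that of partner B, 12.3 kcal/mol. I close that account with the attraction between the two. The 20.0 kcal/mol of electronic energy to distort partner A, the 12.3 kcal/mol of electronic energy to distort partner B and the electronic interaction energy of -12.5 kcal/mol between them add up to the barrier of 19.8 kcal/mol in electronic energy above the separated molecules at B3LYP-D3(BJ)/def2-SVP in the gas phase.

Where does the step end? It ends at the ring, with a -43.8 kcal/mol reaction energy in free energy (low modes after Grimme, 1 M) between the separate, relaxed molecules of the two sides at ωB97M-V/def2-TZVP//B3LYP-D3(BJ)/def2-SVP in the gas phase.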